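On seeing `CC(=O)OC[C:7](=[C:6]=[O:9])[C:2](C)=[O:3].C[C:5]#[C:8]C>>CC(=O)OC[c:7]1[c:6](=[O:9])[c:8](C)[c:5](C)[o:3][c:2]1C`, the forecaster reasoned that the ketene carbon C6 was a strongly electrophilic centre with sp hybridisation. The step drawn here, read from left to right, is a [4+2] cycloaddition of an alpha-oxoketene with an alkyne to a 4H-pyran-4-one. Partner A is `CC(=O)OC[C:7](=[C:6]=[O:9])[C:2](C)=[O:3]`, which bears C2, O3, C6, C7 and O9, and partner B is `C[C:5]#[C:8]C`, which bears C5 and C8. The drawing fixes the connections: a chain runs from the ketone oxygen O3 through C2 and C7 to the ketene carbon C6, and the two ends of that chain are the atoms that must bond to the carbons of the triple bond C5-C8. The bonds that form are O3-C5 and C6-C8. The drawn product carries a six-membered ring that holds one ring oxygen and a ketone, and the ester-bearing methylene stays attached throughout.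

The forecaster reasoned that the in-plane empty orbital of C6 would accept electron density from the alkyne. C6-C8 should therefore be the leading bond and should be fairly advanced at the saddle point. O3 was thought to be a weak nucleophile toward an unactivated alkyne carbon. O3-C5 should lag and should still be stretched at the saddle point. With one bond advanced and the other lagging, the forecaster judged the transition state to be central. The forecaster reasoned that the alkyne would be only weakly activated and would lose its linearity on the way to the saddle point. It expected a barrier below that of a thermal cycloaddition of unpolarised partners.

Now to the computed path, which has a single imaginary frequency of 345i cm-1 at its saddle point. The path runs in one stage. Concerning the oxygen end of the new ring, the optimised structure has O3-C5 measuring 2.40 Å at the transition state. The forecast of 2.60 Å for O3-C5 came out 0.20 Å too long. The carbon end of the new ring has C6-C8 measuring 1.90 Å. The forecast of 2.05 Å for C6-C8 came out 0.15 Å too long, which counts as a hit. The closed ring has O3-C5 measuring 1.36 Å at the product end of the path and C6-C8 measuring 1.47 Å.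

The next question is how far each bond has come, and here the charges are IAO charges and the bond orders are of Wiberg's kind, in the IAO basis, at B3LYP-D3(BJ)/def2-SVP. The saddle point carries a bond order of 0.10 for O3-C5 at the transition state and a bond order of 0.45 for C6-C8. O3-C5 has covered 10% of the way to its product bond order, and C6-C8 has covered 42% of the way to its product bond order. On average the two forming bonds stand at 26% of their change in bond order. The blind forecast that the transition state would be central does not hold: this is an early transition state.

The remaining framework of the ring carries a bond order of 1.20 for C2-C7 at the transition state, a bond order of 1.64 for O3-C2 and a bond order of 1.34 for C7-C6. The triple bond of partner B stands at a bond order of 2.33 for C5-C8. The frontier orbitals of the separate partners come next, with the HOMO of partner B at -6.8 eV at B3LYP-D3(BJ)/def2-SVP facing the LUMO of partner A at -1.4 eV at B3LYP-D3(BJ)/def2-SVP. The gap from the HOMO of partner A to the LUMO of partner B at B3LYP-D3(BJ)/def2-SVP, 8.5 eV, is larger than the gap from the HOMO of partner B to the LUMO of partner A at B3LYP-D3(BJ)/def2-SVP, 5.3 eV. Across the pair, partner B has given up 0.29 e of charge at the transition state, and partner A has taken up 0.29 e of charge at the transition state. On partner B, the path begins with C5 with a charge of -0.08 e at the reactant end of the path and arrives at C5 with a charge of 0.13 e at the transition state.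

Turning to the energies, what follows is electronic energy at ωB97M-V/def2-TZVP on geometries from B3LYP-D3(BJ)/def2-SVP in the gas phase wherever nothing else is named, with each barrier counted from the complex of the two partners. Between the two ends of the path stands a reaction energy of -47.6 kcal/mol in electronic energy between the minima at the two ends of the path at ωB97M-V/def2-TZVP//B3LYP-D3(BJ)/def2-SVP in the gas phase. The climb has its price in the shapes of the partners, and partner A requires an electronic distortion energy of partner A of 26.2 kcal/mol at B3LYP-D3(BJ)/def2-SVP in the gas phase. Partner B requires an electronic distortion energy of partner B of 11.3 kcal/mol at B3LYP-D3(BJ)/def2-SVP in the gas phase. Against these stands an electronic interaction energy of -22.9 kcal/mol between the two distorted partners at the transition state at B3LYP-D3(BJ)/def2-SVP in the gas phase. The 26.2 kcal/mol of electronic energy to distort partner A, the 11.3 kcal/mol of electronic energy to distort partner B and the electronic interaction energy of -22.9 kcal/mol between them add up to the barrier of 14.6 kcal/mol in electronic energy above the separated molecules at B3LYP-D3(BJ)/def2-SVP in the gas phase. From the complex, the calculation arrives at a barrier in electronic energy above the complex of the two partners at ωB97M-V/def2-TZVP//B3LYP-D3(BJ)/def2-SVP in the gas phase that comes to 28.2 kcal/mol. The blind forecast of 23.0 kcal/mol for the barrier in electronic energy above the complex of the two partners at ωB97M-V/def2-TZVP//B3LYP-D3(BJ)/def2-SVP in the gas phase came out 5.2 kcal/mol too low.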